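Ethyl groups stand on two of the reacting carbons, and a formyl group stands on a third. In `CC[C:8]#[N+:2][O-:6]`, propanenitrile oxide, an ethyl group sits on C8, which is triply bonded to N2. N2 bears a formal positive charge, and its neighbour O6 bears a formal negative charge. In `CC/[CH:5]=[CH:3]/C=O`, an unsaturated aldehyde with a chain of five carbons, C5 and C3 are joined by a double bond drawn with the (E) arrangement. Each of these two carbons carries one hydrogen. C5 bears an ethyl group. C3 bears the formyl group, whose carbon is attached directly to it, and the carbon-oxygen double bond of that group is drawn unchanged on both sides of the reaction.

Two bonds form between the molecules: C8-C3 joins the carbon of the nitrile oxide to the formyl-bearing carbon of the aldehyde, and O6-C5 joins the oxygen of the nitrile oxide to the ethyl-bearing carbon of the aldehyde. In the same step, C3-C5 drops to a single bond, and C8-N2, drawn triple in the reactant, is drawn double in the product. At the transition state the reacting atoms form a ring of five atoms.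

The product is `CC[C:8]1=[N:2][O:6][C@@H:5](CC)[C@@H:3]1C=O`, and it carries no formal charges. Its ring runs from C8 through N2, O6, C5 and C3 back to C8, with N2 and O6 as neighbours. The ethyl group of the nitrile oxide remains on C8, now a ring carbon double-bonded to N2. The ethyl group of the aldehyde remains on C5, next to the ring oxygen O6. The formyl group remains on C3, between C5 and C8. The three substituents thus occupy three consecutive ring carbons, and C5 and C3 are drawn as stereocentres, each still with its one hydrogen.

This reaction's class has a card, which rests on 40 reactions of our own computing; each is, as drawn, a 1,3-dipolar cycloaddition of a nitrile oxide to an alkene, and has a path that joins its two ends; all of them pair a nitrile oxide with an (E)-1,2-disubstituted alkene, come from parent structures in which the group on the nitrile oxide's carbon and the (E) group on the beta carbon of the enal are varied, and have 9 to 11 non-hydrogen atoms in all. Energies are electronic energies at ωB97M-V/def2-TZVP//B3LYP-D3(BJ)/def2-SVP in the gas phase; a barrier counts from the separated molecules. From 8.7 kcal/mol to 16.8 kcal/mol run the middle eight tenths of the card's barriers; the median of all is 11.9 kcal/mol. As an estimate for a member left out, the median of the others has a mean absolute error of 2.6 kcal/mol; for 45% of the members it lies within two kcal/mol. For this reaction the estimate, the median of the other members, is 11.9 kcal/mol. The barrier from the calculation itself is 9.2 kcal/mol. Against the card's middle eight tenths this barrier lies inside the span. The estimate came out 2.7 kcal/mol too high, a miss about as large as the card's mean error of 2.6 kcal/mol. At the saddle point, C8-C3: between 2.07 Å and 2.26 Å in eight of ten of the card's reactions, 2.17 Å by the card's estimate, 2.22 Å in the calculation; O6-C5: between 2.21 Å and 2.47 Å in eight of ten of the card's reactions, 2.35 Å by the card's estimate, 2.20 Å in the calculation. The saddle point is early, judged by how far the bond changes have come.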